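We begin at the reactant end of the path, where every bond stands as drawn in the azide `Cc1cc(-c2ccccc2)c[c:3]([N:5]=[N+:8]=[N-:1])[n:2]1`. The six-membered ring holds the ring nitrogen N2 and, bonded to it, C3. On the other side of N2 sits the ring carbon with the methyl group, and the phenyl group stands on the ring carbon opposite N2. C3 carries the chain of three nitrogens: N5 on the ring, N8 in the centre, N1 at the free end. In the drawing N8 bears a formal positive charge and N1 a formal negative one.

The whole step as drawn is `Cc1cc(-c2ccccc2)c[c:3]([N:5]=[N+:8]=[N-:1])[n:2]1>>Cc1cc(-c2ccccc2)c[c:3]2[n:5][n:8][n:1][n:2]12`. As drawn, from left to right, this step is an azide-tetrazole ring closure.

The product `Cc1cc(-c2ccccc2)c[c:3]2[n:5][n:8][n:1][n:2]12` carries no formal charges and has a five-membered ring fused to the six-membered one. Comparing the two sides, N2-N1 forms, and that new bond joins the free end of the chain to the ring nitrogen. So C3, N5, N8, N1 and N2 all stand in the new ring. N2 and C3 are the atoms that the two rings share. N2-N1 is the bond we keep our eyes on.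

For the numbers that come, here the level is B3LYP-D3(BJ)/def2-SVP in the gas phase, energies are told in electronic energy and a barrier is measured from the minimum at the reactant end of the path, save where something else is named. Throughout, by bond order is meant the Wiberg bond order in the IAO basis.

Let us look at where N2 and N1 stand near the start of the stretch: once 1% of the stretch of the path in which the bonds change lies behind, the electronic energy at B3LYP-D3(BJ)/def2-SVP in the gas phase has come to 13.4 kcal/mol above the minimum at the reactant end of the path; N2-N1 measures 2.47 Å (bond order 0.08).

How high is the barrier on this path? The calculation gives a 19.7 kcal/mol barrier in electronic energy above the minimum at the reactant end of the path at B3LYP-D3(BJ)/def2-SVP in the gas phase. Beside it stands a 19.5 kcal/mol barrier in electronic energy above the minimum at the reactant end of the path at ωB97M-V/def2-TZVP//B3LYP-D3(BJ)/def2-SVP in the gas phase.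

Where does the transition state lie? The transition state comes at 46% of the stretch of the path in which the bonds change.

How far has the bond change come at that saddle point? Judged by how far the bond change has come at the transition state, 35% (under 40% early, over 60% late), the transition state is early; the per cent of the stretch says where it lies on the way, which is another measure.

Where along the stretch is N2-N1 half changed? N2-N1 is half changed at 60% of the stretch of the path in which the bonds change. The path runs in one stage.

Back to N2 and N1: once 95% of the stretch of the path in which the bonds change lies behind, the electronic energy at B3LYP-D3(BJ)/def2-SVP in the gas phase has come to 5.5 kcal/mol above the minimum at the reactant end of the path; N2-N1 measures 1.46 Å (bond order 1.06).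

The path goes on beyond the point at 95% of that stretch: the energy there is still 6.2 kcal/mol above the minimum at the product end of the path. The calculation finds a reaction energy that comes to -0.7 kcal/mol in electronic energy between the minima at the two ends of the path at B3LYP-D3(BJ)/def2-SVP in the gas phase.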